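Propyl member: `CCC[C:6](=O)[O:5]/[CH:9]=[N:7]/C>>CCC[C:6](=O)[N:7](C)[CH:9]=[O:5]`. Hydrogen member: `C/[N:7]=[CH:9]/[O:5][CH:6]=O>>C[N:7]([CH:9]=[O:5])[CH:6]=O`.

The pair shown is made of two reactions of a single class: each time, from left to right as drawn, a Mumm rearrangement.

Same in both members: one molecule on the left-hand side, one on the right-hand side, and the bonds change among the same four atoms, C6, O5, C9 and N7. On the left-hand side, C6 is a carbonyl carbon bonded to O5, O5 is bonded to C9, and C9 is double-bonded to N7, the nitrogen with the methyl group. On the right-hand side, N7 stands between two carbonyl carbons, C6 and C9, and O5 is the carbonyl oxygen of C9. New on the right-hand side: the N7-C6 bond. Gone: the O5-C6 bond. Also, C9-O5 rises to a double bond and C9-N7 drops to a single bond. The one group that changes sits on C6: a propyl chain in the propyl member, a hydrogen in the hydrogen member. On both sides it stands directly on an atom whose bonds change: beside O5 on the left-hand side, beside N7 on the right-hand side.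

For both members the reaction energy is taken between the reactant and the product, each at its lowest located minimum, right-hand side less left-hand side; the structures of reactants and products were optimised once, at B3LYP-D3(BJ)/def2-SVP, and both levels use them; which member has the lower, that is the more negative, reaction energy is said only for differences above 1.0 kcal/mol; gas phase and electronic energy are common to the four reaction energies.

At M06-2X/def2-TZVP the propyl member shows a reaction energy of -15.5 kcal/mol, the hydrogen member one of -20.4 kcal/mol; the two differ by 4.9 kcal/mol, with the hydrogen member the lower.

The reaction energies at ωB97M-V/def2-TZVP are -15.8 kcal/mol (the propyl member) and -20.7 kcal/mol (the hydrogen member): the hydrogen member is lower in reaction energy by 4.9 kcal/mol.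

The difference, the hydrogen member's reaction energy less the propyl member's, is what a formal exchange would cost or give: the hydrogen member's reaction forwards together with the propyl member's backwards.

Putting ωB97M-V/def2-TZVP in place of M06-2X/def2-TZVP shifts the propyl member's reaction energy by -0.3 kcal/mol and the hydrogen member's by -0.3 kcal/mol; the difference is -4.9 kcal/mol both times: unchanged to the tenth.

The count for this class covers 141 pairs built from 117 reactions: the median sizes are 0.3 kcal/mol for the shift of a reaction energy and 0.2 kcal/mol for the change of a difference; in eight pairs out of ten the change stays at 0.9 kcal/mol or less; a lower member can be named at M06-2X/def2-TZVP in 108 pairs: at ωB97M-V/def2-TZVP the same member is lower in 105, the other in none, and the call is too close in 3; this pair is one of the pairs counted for the class.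

If a further pair from the class is to be judged, carry the difference at M06-2X/def2-TZVP over unchanged; eight times out of ten the difference at ωB97M-V/def2-TZVP lies within 0.9 kcal/mol of that; the ranking is kept in 105 of 108 ranked pairs; a difference changes by 0.2 kcal/mol in the median, a reaction energy on its own shifts by 0.3 kcal/mol: more, though not twice as much; the 0.9 kcal/mol reflects how the differences scatter, not how accurate either level is.

The rule holds exactly here: the difference is the same to the tenth at both settings; the hydrogen member stays the lower member, at M06-2X/def2-TZVP and at ωB97M-V/def2-TZVP.

How often such an estimate holds was counted on some computed cases of the class; for further cases it may hold less often.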